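`c1ccc(C/[CH:8]=[CH:5]/[CH2:6][SiH3:4])cc1`

The bonds at issue are Si4-C6 and Si4-C8, in the reaction `c1ccc(C/[CH:8]=[CH:5]/[CH2:6][SiH3:4])cc1>>c1ccc(C[C@@H:8]([SiH3:4])[CH:5]=[CH2:6])cc1`. Si4-C6 breaks and Si4-C8 forms, so the silyl group leaves C6 and arrives at C8, the carbon that carries the benzyl group. C6-C5 rises to a double bond, and C5-C8 drops to a single bond. The step drawn here, read from left to right, is a 1,3-silyl shift of an allylsilane.

How high is the saddle point between the two ends, and how many numbers can lay claim to that height? Barriers are counted from the reactant at its lowest located minimum; unless something else is named they are given in electronic energy, in the gas phase, at ωB97M-V/def2-TZVP//B3LYP-D3(BJ)/def2-SVP. For this silyl shift the calculation finds a barrier of 48.0 kcal/mol in electronic energy above the reactant at its lowest located minimum at ωB97M-V/def2-TZVP//B3LYP-D3(BJ)/def2-SVP in the gas phase.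

What becomes of that number once the bare electronic energy gives way to other kinds of energy? Zero-point energy is the energy of vibration that a molecule keeps even in its lowest vibrational state. With this term the saddle point stands at a barrier of 47.1 kcal/mol in electronic energy with zero-point energy above the reactant at its lowest located minimum at ωB97M-V/def2-TZVP//B3LYP-D3(BJ)/def2-SVP in the gas phase. Going from electronic energy to electronic energy with zero-point energy at B3LYP-D3(BJ)/def2-SVP in the gas phase moves the barrier, counted from the reactant at its lowest located minimum, by 0.9 kcal/mol, which counts as about the same.

Where does enthalpy place it? The enthalpy count comes out as a barrier of 46.5 kcal/mol in enthalpy above the reactant at its lowest located minimum at ωB97M-V/def2-TZVP//B3LYP-D3(BJ)/def2-SVP in the gas phase. Going from electronic energy to enthalpy at B3LYP-D3(BJ)/def2-SVP in the gas phase lowers the barrier, counted from the reactant at its lowest located minimum, by 1.5 kcal/mol.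

And free energy, which comes with two treatments of the low modes and two standard states? The harmonic treatment brings a barrier of 48.7 kcal/mol in free energy (harmonic, 1 atm) above the reactant at its lowest located minimum at ωB97M-V/def2-TZVP//B3LYP-D3(BJ)/def2-SVP in the gas phase. At the other standard state the calculation has a barrier of 48.7 kcal/mol in free energy (harmonic, 1 M) above the reactant at its lowest located minimum at ωB97M-V/def2-TZVP//B3LYP-D3(BJ)/def2-SVP in the gas phase. Going from electronic energy to free energy (harmonic, 1 M) at B3LYP-D3(BJ)/def2-SVP in the gas phase moves the barrier, counted from the reactant at its lowest located minimum, by 0.7 kcal/mol, which counts as about the same. With the low modes after Grimme the saddle point stands at a barrier of 48.2 kcal/mol in free energy (low modes after Grimme, 1 atm) above the reactant at its lowest located minimum at ωB97M-V/def2-TZVP//B3LYP-D3(BJ)/def2-SVP in the gas phase. The same treatment at the other standard state yields a barrier of 48.2 kcal/mol in free energy (low modes after Grimme, 1 M) above the reactant at its lowest located minimum at ωB97M-V/def2-TZVP//B3LYP-D3(BJ)/def2-SVP in the gas phase. Going from electronic energy to free energy (low modes after Grimme, 1 M) at B3LYP-D3(BJ)/def2-SVP in the gas phase moves the barrier, counted from the reactant at its lowest located minimum, by 0.2 kcal/mol, which counts as about the same.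

From where else can the count begin? The minimum at the reactant end of the path is a starting point of its own, and from it the calculation reports a barrier of 48.0 kcal/mol in electronic energy above the minimum at the reactant end of the path at ωB97M-V/def2-TZVP//B3LYP-D3(BJ)/def2-SVP in the gas phase.

Where does the step lead? The step has a reaction energy of 3.2 kcal/mol in electronic energy between the minima at the two ends of the path at B3LYP-D3(BJ)/def2-SVP in the gas phase. The path has a reaction energy of 3.4 kcal/mol in electronic energy between the minima at the two ends of the path at ωB97M-V/def2-TZVP//B3LYP-D3(BJ)/def2-SVP in the gas phase.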